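Notes to self on `[CH2:6]=[CH:2][O:9][CH2:5][C:8](=[CH2:4])C#N`. Reading the drawn structure: the cyano group sits on C8, the middle carbon of the allyl part, with the methylene ends C4 and C5 on either side. C5 is bonded to the ether oxygen O9, which carries the vinyl group C2, C6. Going to `[CH2:5]=[C:8](C#N)[CH2:4][CH2:6][CH:2]=[O:9]`, C6-C4 forms and O9-C5 breaks. C2-O9 rises to a double bond and C5-C8 rises to a double bond. C6-C2 drops to a single bond and C8-C4 drops to a single bond. The six reacting atoms make a ring at the saddle point, in the boat shape.

What would one guess from the structures alone? The forecaster reasoned that the cyano group on C8 should trim the barrier of the unsubstituted ether. It reasoned that the boat shape should add a comparable penalty back. For the reaction energy, the forecaster expected a clearly downhill step, since a carbon-oxygen double bond would replace a carbon-carbon double bond.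

Convention before any energy: unless something else is named, an energy here is an electronic energy at M06-2X/def2-TZVP on geometries from B3LYP-D3(BJ)/def2-SVP in the gas phase, and a barrier is counted from the reactant at its lowest located minimum. At this level the saddle point stands at a barrier of 36.6 kcal/mol. On the height: the forecast of 32.0 kcal/mol for the barrier came out 4.6 kcal/mol too low. On the two ends: the blind forecast of -17.0 kcal/mol for the reaction energy between the separate, relaxed molecules of the two sides at M06-2X/def2-TZVP came out 0.9 kcal/mol too low, which counts as a hit.

Now the kinds of energy. Zero-point energy is the vibrational energy that a molecule keeps even in its ground state. Here going from electronic energy to electronic energy with zero-point energy lowers the barrier by 1.2 kcal/mol. Enthalpy adds the thermal energy content on top of that. Here going from electronic energy to enthalpy lowers the barrier by 1.6 kcal/mol. Free energy brings in the entropy term as well, with every vibration treated as harmonic. Here going from electronic energy to free energy (harmonic, 1 atm) moves the barrier by 0.4 kcal/mol, which counts as about the same. Low modes after Grimme: the entropy of each vibration is a blend of a harmonic oscillator's and a free rotor's, and the softer the vibration, the more of the rotor goes into it. The standard state can also be moved to a fixed concentration. With both choices the calculation gives a barrier of 36.0 kcal/mol in free energy (low modes after Grimme, 1 M) above the reactant at its lowest located minimum at M06-2X/def2-TZVP//B3LYP-D3(BJ)/def2-SVP in the gas phase.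

Second choice, the starting point. Counted along the path itself, the calculation gives a barrier of 34.8 kcal/mol in electronic energy above the minimum at the reactant end of the path at M06-2X/def2-TZVP//B3LYP-D3(BJ)/def2-SVP in the gas phase.

Third choice, the level of theory: on this one geometry the barrier in electronic energy above the reactant at its lowest located minimum comes to 31.0 kcal/mol at B3LYP-D3(BJ)/def2-SVP, 37.7 kcal/mol at M06-2X/def2-SVP, 36.5 kcal/mol at ωB97X-D/def2-SVP and 36.6 kcal/mol at M06-2X/def2-TZVP.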